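An acetoxy group on a ring alkene carbon and a sulfonyl group in the same ring are the features drawn in the reaction `CC(=O)O[C:3]1=[CH:7][CH2:5][S:4](=O)(=O)[CH2:2]1>>CC(=O)O[C:3]([CH:7]=[CH2:5])=[CH2:2].O=[S:4]=O`. The step drawn here, read from left to right, is a cheletropic loss of sulfur dioxide from a 3-sulfolene to a diene. The reactant `CC(=O)O[C:3]1=[CH:7][CH2:5][S:4](=O)(=O)[CH2:2]1` is a five-membered ring of four carbons and one sulfur. Going round the ring from sulfur, the atoms run S4, C5, C7, C3, C2, and C2 is joined again to S4. S4 carries two oxo oxygens and is bonded to two methylene carbons, C5 and C2. The ring double bond lies between C3 and C7. C3 bears the oxygen of the acetoxy group and no hydrogen, while C7 bears a single hydrogen. The two methylene carbons thus differ in their neighbours: C2 is attached to the substituted carbon C3, and C5 to the hydrogen-bearing carbon C7. The acetoxy group consists of a carbonyl carbon with its oxygen and a methyl group, linked through the ester oxygen to C3, and none of its bonds is among those that change. Two bonds break in this step, C5-S4 and C2-S4, and both belong to the sulfur. C5-C7 rises to a double bond, C3-C2 rises to a double bond, and C7-C3 drops to a single bond. In the open-chain diene `[CH2:5]=[CH:7][C:3](=[CH2:2])OC(C)=O`, C5 and C2 are terminal methylene carbons, and C3 bears the acetoxy group at an inner position of the diene. S4 departs with its two oxygens as sulfur dioxide, `O=S=O`, bonded to no carbon. Geometries from B3LYP-D3(BJ)/def2-SVP; on them electronic energies in the gas phase, barriers from the reactant at its lowest located minimum. At B3LYP/def2-SVP this step's barrier is 19.3 kcal/mol, at B3LYP-D3(BJ)/def2-SVP 19.6 kcal/mol: a move by +0.3 kcal/mol. Its class, 477 steps computed alike, has a median of 0.0 kcal/mol for that change, with eight of ten from -1.0 kcal/mol to +1.1 kcal/mol: this step lies inside that span. The class's median move, 0.0 kcal/mol, is small: what counts on a next step of this class computed alike is the allowance: the barrier at B3LYP/def2-SVP with the median added came within 1.1 kcal/mol of the barrier at B3LYP-D3(BJ)/def2-SVP in eight of ten or more of these steps. For this step the sum is 19.3 kcal/mol and the barrier at B3LYP-D3(BJ)/def2-SVP 19.6 kcal/mol: 0.3 kcal/mol apart, within the allowance. With the geometries unchanged, a better level, ωB97M-V/def2-TZVP, gives this step a barrier of 33.7 kcal/mol.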